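The groups on and next to the reacting atoms can be read off the step as drawn: `CC[C:6](=[O:8])/[C:5](OC(F)(F)F)=[C:7](/C)[O:3][C:1](C)=O>>CC/[C:6]([O:8][C:1](C)=O)=[C:5](\OC(F)(F)F)[C:7](C)=[O:3]`.

The step drawn here, read from left to right, is a 1,5-shift of an acyl group between the two oxygens of an enol ester of a 1,3-dicarbonyl compound.

What sits on the carbon chain of the reactant? Three carbons in a row carry the change: C6, C5 and C7. C6 is a ketone carbon, with an ethyl group and a double bond to O8. C5 is joined to both C6 and C7 and bears a trifluoromethoxy group. C7 bears a methyl group and O3, and it stands in a double bond to C5.

What does O3 carry? It carries an acetyl group, joined through the carbonyl carbon C1, and C1 also bears a methyl group and its own carbonyl oxygen. The reactant thus has a ketone at one end of the chain and an enol ester at the other.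

Where does the acetyl group stand in the product? It stands on O8. C6 now bears the ethyl group, O8 with the acetyl group on it, and a double bond to C5. C7 is now the ketone carbon, with its methyl group and a double bond to O3. The two molecules are isomers, and no hydrogen atom changes place.

Which bonds form and which break? One bond forms, O8-C1, and one breaks, O3-C1. C1 is the atom that changes partner, from one oxygen to the other, and its methyl group and carbonyl oxygen stay on it.

What happens along the chain between the two oxygens? C6-C5 rises to a double bond, and C7-O3 rises to a double bond. O8-C6 drops to a single bond, and C5-C7 drops to a single bond. The double bonds change places along the five atoms O8, C6, C5, C7 and O3.

What stays as it was? The ethyl group on C6, the trifluoromethoxy group on C5 and the methyl group on C7 keep their places. Each side of the reaction shows a ketone at one end and an enol ester at the other, and the two sides differ in which of the ethyl-bearing and methyl-bearing ends holds the acetyl group.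

How far have O8-C1 and O3-C1 come at the saddle point?

Energies are electronic, at B3LYP-D3(BJ)/def2-SVP in the gas phase, counted from the minimum at the reactant end of the path; how far a bond has come means the share made of its change in Wiberg bond order between the path's two ends. The barrier comes to 12.7 kcal/mol, the reaction energy to +0.9 kcal/mol. The saddle point has O8-C1 at 1.76 Å (bond order 0.46) and O3-C1 at 1.77 Å (bond order 0.44).

51%: so far, on the mean, the two forming and breaking bonds have come at the saddle point; over 73 steps of the class, computed alike, the median is 50%, and the middle eight tenths run from 49% to 51%: this step lies at the upper edge of that span, within a point of its end. Up to a reaction energy of +0.3 kcal/mol, their median, these steps make up the half with the lower reaction energies, with saddle points at a median of 50%; the other half at 51%: within a point of each other: in this class the two halves do not part; this step is of the half with the higher reaction energies. Three classes computed alike, in the order of their median reaction energies, each with that median and with the median of how far the bonds have come at its saddle points: 149 steps of the kind a 1,3-dipolar cycloaddition of a nitrile imine to an alkyne: -107.9 kcal/mol, 15%; 614 steps of the kind a hetero-Diels-Alder reaction of a diene with a heterodienophile: -15.4 kcal/mol, 43%; this step's own class, 73 steps: +0.3 kcal/mol, 50%. Within one point of the median of this step's class: there lie eight of ten or more of its steps, and so much a next step of the class has to allow for.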